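`COC(=O)C[C-:7]([N+:5]#[C:6]C)[C:9](C)=[O:2]>>COC(=O)C[c:7]1[n:5][c:6](C)[o:2][c:9]1C`

`C[C:6]#[N+:5][C-:7](C)[C:9](C)=[O:2]>>C[c:6]1[n:5][c:7](C)[c:9](C)[o:2]1`

As drawn, from left to right, either reaction is a ring closure of a C-acyl nitrile ylide to an oxazole.

One thing differs between the two structures: the group on C7. In the (methoxycarbonyl)methyl member C7 carries a methylene bearing a methyl ester; in the methyl member it carries a methyl group. Everything else is drawn alike. Each reactant is an open-chain ylide: C7 has the formal negative charge and is bonded to N5, which has the formal positive charge and a triple bond to C6. C6 carries a methyl group. C7 also holds C9, the carbonyl carbon of an acetyl group, with O2 as its oxygen. In both reactions one new bond forms, C6-O2, and no bond breaks. In the same step C6-N5 drops from a triple to a double bond, C9-O2 drops to a single bond, and C7-C9 rises to a double bond. The changed group is on neither end of C6-O2: it sits on C7, an end of C7-C9, with N5 standing between C7 and C6, and C9 between C7 and O2. Each product is a neutral oxazole, a ring of five atoms. The ring runs O2, C6, N5, C7, C9, with methyl groups on C6 and C9 and the varied group on C7.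

Two barriers that lie 1.0 kcal/mol or less apart count as too close to call; no structure is optimised anew in the solvent model: the geometries are the gas-phase ones; the zero of both barriers is the reactant at its lowest located minimum; electronic energy and the level B3LYP-D3(BJ)/def2-SVP apply to every barrier here.

The barriers in the gas phase are 5.0 kcal/mol for the (methoxycarbonyl)methyl member and 2.1 kcal/mol for the methyl member; between the two lies a gap of 2.9 kcal/mol, the methyl member being the lower.

In a conductor-like polarizable continuum model of acetonitrile one finds a barrier of 4.8 kcal/mol for the (methoxycarbonyl)methyl member and of 3.6 kcal/mol for the methyl member: the two lie 1.2 kcal/mol apart, and the methyl member has the lower barrier.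

Between the gas phase and the conductor-like model of acetonitrile the two barriers move by -0.2 kcal/mol (the (methoxycarbonyl)methyl member) and +1.5 kcal/mol (the methyl member); the gap between the two, counted as the methyl member's barrier less the (methoxycarbonyl)methyl member's, changes from -2.9 kcal/mol to -1.2 kcal/mol, by 1.7 kcal/mol.

Taking the counted pairs of the class together, 39 pairs of 40 reactions, the median size of a barrier's move is 1.4 kcal/mol, that of a gap's move 0.5 kcal/mol; 1.1 kcal/mol or less is the move of eight gaps in ten; the order that is called in the gas phase, in 22 pairs, stands in the conductor-like model of acetonitrile in 14, is turned round in none and is too close to call in 8; the count takes in this pair too.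

Should a further pair of this class come up, the estimate of the gap in the conductor-like model of acetonitrile is the gap in the gas phase, to within 1.1 kcal/mol in eight cases of ten; against a gap's 0.5 kcal/mol, a barrier's own median move is 1.4 kcal/mol: twice as much or more; how true the continuum model is lies outside these numbers.

Here the gap moves by 1.7 kcal/mol, which is beyond the allowance of 1.1 kcal/mol; the methyl member has the lower barrier in the gas phase and in the conductor-like model of acetonitrile alike: the order holds.

How often such an estimate holds was counted on some computed cases of the class; for further cases it may hold less often.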